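The furan `CO[c:5]1[cH:3][cH:9]o[cH:6]1` carries a methoxy group on C5. Its neighbour C6 stands between C5 and the ring oxygen, whereas C9, the other carbon joined to the ring oxygen, has C3 and a hydrogen around it. C3 links C9 to C5, so the methoxy group sits on the side of the ring that holds C6. The aldehyde `Fc1ccc(C[CH:8]=[O:2])cc1` has the carbonyl carbon C8 and the carbonyl oxygen O2. C8 also bears a methylene group that leads to a fluorophenyl ring.

Which bonds can form between these two molecules? Two bonds form in each case, and C6 and C9 are the furan carbons that receive them. In the meta paths, C6-C8 forms and C9-O2 forms, as drawn here for the exo meta path: `CO[c:5]1[cH:3][cH:9]o[cH:6]1.Fc1ccc(C[CH:8]=[O:2])cc1>>CO[C:5]1=[CH:3][C@H:9]2O[C@@H:6]1[C@H:8](Cc1ccc(F)cc1)[O:2]2`. In the para paths, C9-C8 forms and C6-O2 forms. Across all of them, C5-C3 rises to a double bond and C5-C6, C3-C9 and C8-O2 drop to single bonds. Each of the two bond pairs comes under two names, exo and endo, which makes four paths from the same two molecules.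

What might one read from the structures alone? The forecaster expected that the meta paths would have lower barriers than the para paths. The forecaster reasoned that the methoxy group on C5 would put the largest occupied-orbital coefficient on C6, and that the carbonyl carbon C8 would seek that terminus. The forecaster argued that positive charge would build on the furan carbons still unbonded. In the meta paths that charge should sit on C9, C3 and C5, with the methoxy group and the ring oxygen both helping. In the para paths it should sit on C3, C5 and C6, where the methoxy group would help much less. The forecaster judged that the benzyl group on C8 would offer no useful contact with the furan, and that exo should lie below endo in each pair. The meta-para gap was expected to exceed the exo-endo gap.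

Unless the sentence names something else, read every energy as electronic energy at ωB97M-V/def2-TZVP on geometries from B3LYP-D3(BJ)/def2-SVP in the gas phase and every barrier as measured from the separated molecules. The blind forecast that the barriers would rise in the order the exo meta path, the endo meta path, the exo para path and the endo para path does not hold: in rising order of the barrier in electronic energy above the separated molecules at ωB97M-V/def2-TZVP//B3LYP-D3(BJ)/def2-SVP in the gas phase: the endo meta path, 18.1 kcal/mol, and the exo meta path, 18.6 kcal/mol, about the same; the endo para path, 23.3 kcal/mol; the exo para path, 24.4 kcal/mol.

How do the two meta paths stand to each other? The barrier in electronic energy above the separated molecules at ωB97M-V/def2-TZVP//B3LYP-D3(BJ)/def2-SVP in the gas phase of the endo meta path and that of the exo meta path lie 0.5 kcal/mol apart, which counts as about the same. On that pair, the endo meta path and the exo meta path lie too close to name a winner.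

And the para paths? Turning to them, the barrier in electronic energy above the separated molecules at ωB97M-V/def2-TZVP//B3LYP-D3(BJ)/def2-SVP in the gas phase of the endo para path lies 5.2 kcal/mol above that of the endo meta path. In the same terms, the barrier in electronic energy above the separated molecules at ωB97M-V/def2-TZVP//B3LYP-D3(BJ)/def2-SVP in the gas phase of the exo para path lies 6.3 kcal/mol above that of the endo meta path.

What do the saddle points look like? The reacting atoms form a ring of six atoms at each transition state, and the two new bonds can be read off as distances. The optimised geometry of the first path has C6-C8 at 1.80 Å and C9-O2 at 2.12 Å at the transition state of the exo meta path. The para bonds appear in the next one, with C9-C8 at 1.83 Å and C6-O2 at 2.06 Å at the transition state of the exo para path. Its endo partner shows C9-C8 at 1.82 Å and C6-O2 at 2.05 Å at the transition state of the endo para path. The remaining structure has C6-C8 at 1.85 Å and C9-O2 at 2.07 Å at the transition state of the endo meta path.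

Which of the two new bonds has come further at each saddle point? The bond orders are of Wiberg's kind, in the IAO basis, at B3LYP-D3(BJ)/def2-SVP. On this measure, at the transition state of the exo meta path, C9-O2 is less advanced than C6-C8, and at the transition state of the exo para path, C6-O2 is less advanced than C9-C8. In the same way, at the transition state of the endo para path, C9-C8 is further along than C6-O2, and at the transition state of the endo meta path, C9-O2 is less advanced than C6-C8.

How far has each bond come in figures? In the calculation, C6-C8 stands at 68% of its change in bond order at the transition state of the exo meta path, while C9-O2 stands at 35% of its change in bond order. Next, C9-C8 stands at 66% of its change in bond order at the transition state of the exo para path, while C6-O2 stands at 38% of its change in bond order. Then C9-C8 stands at 67% of its change in bond order at the transition state of the endo para path, while C6-O2 stands at 38% of its change in bond order. Finally, C6-C8 stands at 64% of its change in bond order at the transition state of the endo meta path, while C9-O2 stands at 36% of its change in bond order. As for the place of the saddle point on the path, the transition state is central in all four paths.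

What lies beyond the saddle points? The exo meta path ends at `COC1=C[C@@H]2O[C@@H](Cc3ccc(F)cc3)[C@H]1O2`, with a reaction energy of -6.0 kcal/mol in electronic energy between the separate, relaxed molecules of the two sides at ωB97M-V/def2-TZVP//B3LYP-D3(BJ)/def2-SVP in the gas phase on the exo meta path. The exo para path ends at `COC1=C[C@H]2O[C@@H]1O[C@@H]2Cc1ccc(F)cc1`, with a reaction energy of -5.6 kcal/mol in electronic energy between the separate, relaxed molecules of the two sides at ωB97M-V/def2-TZVP//B3LYP-D3(BJ)/def2-SVP in the gas phase on the exo para path. The endo para path ends at `COC1=C[C@H]2O[C@@H]1O[C@H]2Cc1ccc(F)cc1`, with a reaction energy of -5.1 kcal/mol in electronic energy between the separate, relaxed molecules of the two sides at ωB97M-V/def2-TZVP//B3LYP-D3(BJ)/def2-SVP in the gas phase on the endo para path. The endo meta path ends at `COC1=C[C@H]2O[C@@H](Cc3ccc(F)cc3)[C@@H]1O2`, with a reaction energy of -6.2 kcal/mol in electronic energy between the separate, relaxed molecules of the two sides at ωB97M-V/def2-TZVP//B3LYP-D3(BJ)/def2-SVP in the gas phase on the endo meta path.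

The four saddle points also carry a second set of barriers, from the level that supplied their geometries. One is a 16.0 kcal/mol barrier in electronic energy above the separated molecules at B3LYP-D3(BJ)/def2-SVP in the gas phase on the exo meta path. Another is a 21.4 kcal/mol barrier in electronic energy above the separated molecules at B3LYP-D3(BJ)/def2-SVP in the gas phase on the exo para path. A third is a 19.6 kcal/mol barrier in electronic energy above the separated molecules at B3LYP-D3(BJ)/def2-SVP in the gas phase on the endo para path. The fourth is a 15.5 kcal/mol barrier in electronic energy above the separated molecules at B3LYP-D3(BJ)/def2-SVP in the gas phase on the endo meta path.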